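`Cl/[CH:9]=[CH:7]/[CH:5]=[CH2:2].O=C/[CH:1]=[CH:3]/c1ccco1`

Two new single bonds have to be made, C2-C3 and C9-C1, and no bond is broken outright. The partners are the chlorinated diene `Cl/[CH:9]=[CH:7]/[CH:5]=[CH2:2]` and the furyl-substituted enal `O=C/[CH:1]=[CH:3]/c1ccco1`. In the diene C2 and C9 are the two ends of the four-carbon chain, and C9 carries the chlorine. In the enal C1 stands next to the aldehyde group and C3 bears the furan ring. As the new bonds close, C2-C5 drops to a single bond, C7-C9 drops to a single bond and C3-C1 drops to a single bond, while C5-C7 rises to a double bond. The product `O=C[C@H]1[C@H](Cl)C=CC[C@@H]1c1ccco1` is a cyclohexene with the aldehyde group, the chlorine and the furan ring on three neighbouring ring carbons. At the saddle point the reacting atoms form a ring of six atoms, the diene is s-cis, and the approach is exo.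

How high does this saddle point stand above the two molecules, and what does the reaction give back? For the energies a convention is needed: unless something else is named, an energy here is an electronic energy at B3LYP-D3(BJ)/def2-SVP in the gas phase, and a barrier is counted from the separated molecules. The saddle point and the minima on both sides were optimised at that level, and every other level is a single point on those structures. For the geometry's own level the result is a barrier in electronic energy above the separated molecules at B3LYP-D3(BJ)/def2-SVP in the gas phase that comes to 12.8 kcal/mol. The ring closure comes with a -36.3 kcal/mol reaction energy in electronic energy between the separate, relaxed molecules of the two sides at B3LYP-D3(BJ)/def2-SVP in the gas phase.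

What do the other levels make of the same step? The two levels with a second functional come next. In the calculation, going from B3LYP-D3(BJ)/def2-SVP to PBE0-D3(BJ)/def2-SVP//B3LYP-D3(BJ)/def2-SVP, in electronic energy in the gas phase, lowers the barrier, counted from the separated molecules, by 2.2 kcal/mol. The reaction energy there is a -46.0 kcal/mol reaction energy in electronic energy between the separate, relaxed molecules of the two sides at PBE0-D3(BJ)/def2-SVP//B3LYP-D3(BJ)/def2-SVP in the gas phase. With the other basis set, going from B3LYP-D3(BJ)/def2-SVP to PBE0-D3(BJ)/def2-TZVP//B3LYP-D3(BJ)/def2-SVP, in electronic energy in the gas phase, raises the barrier, counted from the separated molecules, by 2.1 kcal/mol. Then the range-separated level: going from B3LYP-D3(BJ)/def2-SVP to ωB97X-D/def2-SVP//B3LYP-D3(BJ)/def2-SVP, in electronic energy in the gas phase, raises the barrier, counted from the separated molecules, by 3.3 kcal/mol. Two levels with a fourth functional remain. For one of them, going from B3LYP-D3(BJ)/def2-SVP to M06-2X/6-311+G(d,p)//B3LYP-D3(BJ)/def2-SVP, in electronic energy in the gas phase, raises the barrier, counted from the separated molecules, by 3.0 kcal/mol. For the other, going from B3LYP-D3(BJ)/def2-SVP to M06-2X/def2-TZVP//B3LYP-D3(BJ)/def2-SVP, in electronic energy in the gas phase, raises the barrier, counted from the separated molecules, by 5.8 kcal/mol. Set side by side for this one saddle point, the barrier in electronic energy above the separated molecules in the gas phase, always with the saddle point and the minima on both sides as optimised at B3LYP-D3(BJ)/def2-SVP, comes to 12.8 kcal/mol at B3LYP-D3(BJ)/def2-SVP, 15.8 kcal/mol at M06-2X/6-311+G(d,p), 18.6 kcal/mol at M06-2X/def2-TZVP, 10.6 kcal/mol at PBE0-D3(BJ)/def2-SVP, 14.9 kcal/mol at PBE0-D3(BJ)/def2-TZVP and 16.1 kcal/mol at ωB97X-D/def2-SVP.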